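`Clc1ccccc1[S@:3]([S:8][CH3:6])=[O:9]`

Let us put on the board the ring of five atoms in which the bonds change at the saddle point, H6, C6, S8, S3 and O9, and take those atoms from the step `Clc1ccccc1[S@:3]([S:8][CH3:6])=[O:9]>>[CH2:6]=[S:8].Clc1ccccc1[S:3][OH:9]`. On the left, S3 carries a benzene ring with a chlorine on the neighbouring ring carbon, a double bond to O9 and a single bond to S8. S8 in turn carries the methyl group whose carbon is C6. The step drawn here, read from left to right, is a syn elimination of a thiosulfinate over five centres, giving a thiocarbonyl compound and a sulfenic acid. Going by the drawing, H6-O9 forms, H6-C6 breaks and S8-S3 breaks. C6-S8 rises to a double bond, and S3-O9 drops to a single bond.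

We locate the saddle point and the minima on both sides at B3LYP-D3(BJ)/def2-SVP, and every other level we consider is a single point on those geometries. How high does each level place this saddle point? What reaction energy comes with each level? How far does each barrier stand from the one at the geometry's own level?

Unless something else is named, barriers are counted from the reactant at its lowest located minimum and given in electronic energy, in the gas phase, at B3LYP-D3(BJ)/def2-SVP. With that in place, the calculation starts us off with a barrier of 17.5 kcal/mol at B3LYP-D3(BJ)/def2-SVP in the gas phase, in electronic energy, above the reactant at its lowest located minimum. Next on the board we write a barrier of 25.3 kcal/mol at B3LYP-D3(BJ)/def2-TZVP//B3LYP-D3(BJ)/def2-SVP in the gas phase, in electronic energy, above the reactant at its lowest located minimum. Beside it stands a barrier of 25.9 kcal/mol at PBE0-D3(BJ)/def2-TZVP//B3LYP-D3(BJ)/def2-SVP in the gas phase, in electronic energy, above the reactant at its lowest located minimum. The list continues with a barrier of 22.6 kcal/mol at M06-2X/6-31G(d)//B3LYP-D3(BJ)/def2-SVP in the gas phase, in electronic energy, above the reactant at its lowest located minimum. Then we note a barrier of 26.4 kcal/mol at M06-2X/def2-TZVP//B3LYP-D3(BJ)/def2-SVP in the gas phase, in electronic energy, above the reactant at its lowest located minimum. The closing entry is a barrier of 20.7 kcal/mol at ωB97X-D/def2-SVP//B3LYP-D3(BJ)/def2-SVP in the gas phase, in electronic energy, above the reactant at its lowest located minimum.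

Now the right-hand side of the reaction, in the same order of levels. We begin with a reaction energy of 19.9 kcal/mol at B3LYP-D3(BJ)/def2-SVP in the gas phase, in electronic energy, between the separate, relaxed molecules of the two sides. Under it we write a reaction energy of 27.7 kcal/mol at B3LYP-D3(BJ)/def2-TZVP//B3LYP-D3(BJ)/def2-SVP in the gas phase, in electronic energy, between the separate, relaxed molecules of the two sides. Then comes a reaction energy of 31.2 kcal/mol at PBE0-D3(BJ)/def2-TZVP//B3LYP-D3(BJ)/def2-SVP in the gas phase, in electronic energy, between the separate, relaxed molecules of the two sides. The next line carries a reaction energy of 18.0 kcal/mol at M06-2X/6-31G(d)//B3LYP-D3(BJ)/def2-SVP in the gas phase, in electronic energy, between the separate, relaxed molecules of the two sides. After that we have a reaction energy of 23.2 kcal/mol at M06-2X/def2-TZVP//B3LYP-D3(BJ)/def2-SVP in the gas phase, in electronic energy, between the separate, relaxed molecules of the two sides. The column closes with a reaction energy of 16.4 kcal/mol at ωB97X-D/def2-SVP//B3LYP-D3(BJ)/def2-SVP in the gas phase, in electronic energy, between the separate, relaxed molecules of the two sides.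

We return to the barriers and set each one against the geometry's own level, row by row. In the second row, in electronic energy in the gas phase, the change from B3LYP-D3(BJ)/def2-SVP to B3LYP-D3(BJ)/def2-TZVP//B3LYP-D3(BJ)/def2-SVP raises the barrier, counted from the reactant at its lowest located minimum, by 7.8 kcal/mol. In the third row, in electronic energy in the gas phase, the change from B3LYP-D3(BJ)/def2-SVP to PBE0-D3(BJ)/def2-TZVP//B3LYP-D3(BJ)/def2-SVP raises the barrier, counted from the reactant at its lowest located minimum, by 8.4 kcal/mol. Moving to the fourth row, in electronic energy in the gas phase, the change from B3LYP-D3(BJ)/def2-SVP to M06-2X/6-31G(d)//B3LYP-D3(BJ)/def2-SVP raises the barrier, counted from the reactant at its lowest located minimum, by 5.1 kcal/mol. In the fifth row, in electronic energy in the gas phase, the change from B3LYP-D3(BJ)/def2-SVP to M06-2X/def2-TZVP//B3LYP-D3(BJ)/def2-SVP raises the barrier, counted from the reactant at its lowest located minimum, by 8.9 kcal/mol. And in the closing row, in electronic energy in the gas phase, the change from B3LYP-D3(BJ)/def2-SVP to ωB97X-D/def2-SVP//B3LYP-D3(BJ)/def2-SVP raises the barrier, counted from the reactant at its lowest located minimum, by 3.2 kcal/mol.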